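The reaction `O=[C:9]1[CH:8]=[C:3](c2ccccc2)[C@H:5]1Br>>O=[C:9]=[CH:8]/[C:3](c1ccccc1)=[CH:5]\Br` carries its substituents on neighbouring ring atoms: a phenyl group sits on C3, and a bromine atom and a hydrogen sit on C5, the stereocentre of the reactant. C5 is bonded to C3 on one side and to the carbonyl carbon C9 on the other, and C8, which bears a hydrogen, links C9 to C3 through the ring double bond. The reactant is a cyclobutenone, a four-membered carbocycle with a ketone group and one double bond in the ring. The product holds the same atoms in an open chain, and its one remaining ring is the phenyl group, so the step is an isomerisation by ring opening. Going through the two sides bond by bond gives the whole change. One bond breaks: C9-C5, the ring bond between the carbonyl carbon and the carbon that bears bromine. C9 keeps its oxygen, and C9-C8 rises to a double bond, so C9 carries two double bonds and that end of the chain is a ketene. At the other end of the chain C3-C5 rises to a double bond, and C8-C3 drops to a single bond. Two electron pairs describe the drawing: the pair of the broken ring bond passes to the link between C3 and C5, and the second pair of the ring double bond passes to the link between C8 and C9. C5 is no stereocentre in the product: it is a doubly bonded carbon bearing hydrogen and bromine, and the double bond has a defined configuration as drawn.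

Energies are electronic, at B3LYP-D3(BJ)/def2-SVP; the barrier is counted from the minimum at the reactant end of the path; each number in a solvent rests on single points at the gas-phase geometries and is set against the gas phase; 0.5 kcal/mol or less counts as about the same. For this ring opening the calculation finds a barrier of 31.8 kcal/mol in the gas phase. Bromine remains on C5 on both sides of the step. For acetonitrile, the conductor-like model raises the barrier by 1.9 kcal/mol; SMD raises it by 2.3 kcal/mol. For toluene, the conductor-like model raises the barrier by 1.0 kcal/mol; SMD raises it by 1.4 kcal/mol. Of the two solvents in the conductor-like model, acetonitrile gives the higher barrier, by 0.9 kcal/mol. The phenyl group remains on C3 on both sides of the step. Charges are IAO charges. The labelled atoms are the ring carbons C9, C8, C3 and C5 of the reactant as drawn; at them C9-C5 breaks, C9-C8 and C3-C5 rise to double bonds, and C8-C3 drops to a single bond. The labelled atoms bear 0.27 e more charge, whatever its sign, at the transition state than at the reactant end of the path. Take 100 steps computed alike whose labelled atoms bear over 0.10 e more charge, signs aside, at the transition state: acetonitrile in the conductor-like model lowers the barrier in 64 of them, leaves it about the same in 20 and raises it in 16; this step is among the 16 with the higher barrier; in SMD acetonitrile raises this step's barrier.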